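A: The bond to make in `C/[CH:9]=[CH:1]/[CH-:7][N+:4]#[C:8]C(F)F>>C[C@H:9]1[CH:1]=[CH:7][N:4]=[C:8]1C(F)F` is C8-C9, and no drawn bond has to break. As drawn, from left to right, this step is a 1,5-electrocyclisation of a C-vinyl nitrile ylide.

B: What else has to change in the drawing?

A: C1-C9 drops to a single bond, N4-C8 drops from a triple to a double bond and C7-C1 rises to a double bond. C7 bears the formal negative charge and N4 the formal positive one. The product `C[C@H]1C=CN=C1C(F)F` holds a five-membered ring.

B: And the substituents?

A: A methyl group sits on C9 and a difluoromethyl group on C8, the two ends of the new bond.

B: How far apart are those two ends on the path?

A: The optimised structures have C8-C9 at 2.44 Å at the transition state and C8-C9 at 1.51 Å at the product end of the path.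

B: How far has that bond come in terms of order?

A: Charges are IAO charges and bond orders are Wiberg bond orders in the IAO basis, at B3LYP-D3(BJ)/def2-SVP. C8-C9 stands at 23% of its change in bond order at the transition state, and the structure shows C8-C9 with a bond order of 0.28.

B: And the other bonds along the chain?

A: The chain carries C7-C1 with a bond order of 1.31, C1-C9 with a bond order of 1.57 and C7-N4 with a bond order of 1.44.

B: Where does that put the saddle point on the path?

A: The saddle point is early, and the path has a single stage.

B: Which end of the new bond changes its charge on the way there?

A: At one end stand a charge of -0.09 e on C8 at the reactant end of the path and a charge of -0.03 e on C8 at the transition state. At the other end stand a charge of -0.11 e on C9 at the reactant end of the path and a charge of -0.12 e on C9 at the transition state.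

B: How high is the climb?

A: The level is ωB97M-V/def2-TZVP//B3LYP-D3(BJ)/def2-SVP in the gas phase, the energies are given in electronic energy and a barrier is counted from the minimum at the reactant end of the path, unless something else is named. The climb comes out as a barrier of 9.7 kcal/mol at ωB97M-V/def2-TZVP//B3LYP-D3(BJ)/def2-SVP in the gas phase, in electronic energy, above the minimum at the reactant end of the path.

B: Does a solvent model move it?

A: Going from the gas phase to the SMD (solvation model based on density) continuum model of acetonitrile at B3LYP-D3(BJ)/def2-SVP, in electronic energy, moves the barrier, counted from the reactant at its lowest located minimum, by 1.0 kcal/mol: the two values count as about the same.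

B: Where does the step end?

A: Its end point lies at a reaction energy of -49.4 kcal/mol at ωB97M-V/def2-TZVP//B3LYP-D3(BJ)/def2-SVP in the gas phase, in electronic energy, between the minima at the two ends of the path.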